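Notes to self on one substituent swap. The reaction as drawn for the methyl member is `C[C:8]1=[CH:6][CH:3]=[CH:1]C1.C1COC([CH:5]=[O:4])O1>>C[C@@:8]12C[C@@H:1]([CH:3]=[CH:6]1)[C@@H:5](C1OCCO1)[O:4]2`, and the chloro member starts from the diene `Cl[C:8]1=[CH:6][CH:3]=[CH:1]C1` instead. Reading the drawing: the ring carbon C8 carries the methyl group in one member and the chloro group in the other, and nothing else differs. C8 is one end of the diene and gains a bond in this step, so the change sits right on a reacting atom. C1, the other end of the diene, carries only hydrogen, and a methylene carbon links C1 to C8. The partner is the aldehyde `[O:4]=[CH:5]C1OCCO1` in both members: C5 is its carbonyl carbon, O4 its oxygen, and C5 also carries a five-membered ring with two oxygens. Two bonds form, C1-C5 and C8-O4. C1-C3 drops to a single bond, C6-C8 drops to a single bond, C5-O4 drops to a single bond, and C3-C6 rises to a double bond.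

The forecaster reasoned that the aldehyde was the electron-poor partner. It expected anything that fed density into the diene ends to lower the barrier. The methyl group on C8 should feed density into the diene; the chloro group on C8 should pull density off it. The forecaster concluded that the methyl member would have the lower barrier and that the chloro member would stand above it by a gap.

What follows is electronic energy at ωB97M-V/def2-TZVP on geometries from B3LYP-D3(BJ)/def2-SVP in the gas phase, with each barrier counted from the separated molecules, wherever nothing else is named. The blind forecast that the methyl member would have the lower barrier holds: the barrier in electronic energy above the separated molecules at ωB97M-V/def2-TZVP//B3LYP-D3(BJ)/def2-SVP in the gas phase for the methyl member, 10.4 kcal/mol, is lower than that for the chloro member, 13.2 kcal/mol. On the size of the gap, the blind forecast of 2.5 kcal/mol for the gap by which the methyl member would lie below the other, both barriers taken in electronic energy above the separated molecules at ωB97M-V/def2-TZVP//B3LYP-D3(BJ)/def2-SVP in the gas phase, came out 0.3 kcal/mol too small, which counts as a hit. Straight from the calculation, the barrier in electronic energy above the separated molecules at ωB97M-V/def2-TZVP//B3LYP-D3(BJ)/def2-SVP in the gas phase of the chloro member lies 2.8 kcal/mol above that of the methyl member.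

Now each member's transition state. By bond order is meant the Wiberg bond order in the IAO basis, by charge the IAO charge, at B3LYP-D3(BJ)/def2-SVP. The reacting atoms C1, C3, C6, C8, O4 and C5 form a ring of six atoms there, and the shape is endo in each member. The group stands on C8. The bond to ask about now is C8-O4, and then C1-C5 at the other end of the diene. The two members are about the same in the C1-C5 distance, the C8-O4 distance, the charge on C1, the charge on C5 and the charge on O4, all at the transition state. Within each member the two forming bonds can be ranked as well. At the transition state of the methyl member, C1-C5 is further along than C8-O4. At the transition state of the chloro member, C1-C5 is further along than C8-O4. Along the path, the transition state is central in both members.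

Now the charge on C8, the atom bearing the group. The charge on C8 at the transition state of the chloro member, 0.09 e, is more negative than that at the transition state of the methyl member, 0.15 e.

Where the step ends: the product of the methyl member is `C[C@:8]12[CH:6]=[CH:3][C@H:1](C1)[C@@H:5](C1OCCO1)[O:4]2` and that of the chloro member is `Cl[C@@:8]12[CH:6]=[CH:3][C@@H:1](C1)[C@H:5](C1OCCO1)[O:4]2`, with the group still on C8, now bonded to O4. The reaction energy in electronic energy between the separate, relaxed molecules of the two sides at ωB97M-V/def2-TZVP//B3LYP-D3(BJ)/def2-SVP in the gas phase for the methyl member, -18.3 kcal/mol, and that for the chloro member, -17.4 kcal/mol, are about the same. A second pair of barriers closes these notes: the barrier in electronic energy above the separated molecules at B3LYP-D3(BJ)/def2-SVP in the gas phase for the methyl member, 5.8 kcal/mol, is lower than that for the chloro member, 8.4 kcal/mol.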